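Start with what the two paths have in common. On either path you begin with the same two molecules: the alkyne `C[C:1]#[CH:8]` and the pyridine ring with a hydroxyl group on its sulfur, `c1cc([S:3][OH:4])ccn1`. Read the labels with care. C8 is the terminal carbon and bears a hydrogen, while C1 bears the methyl group. S3 is joined to the ring and to O4, and O4 carries H4.

What must happen on either path? O4-H4 breaks, sulfur takes one carbon of the triple bond, H4 takes the other, and C1-C8 drops to a double bond. The oxygen stays on sulfur, and the product is drawn with a sulfur-oxygen double bond. Each path is one reaction step that forms two bonds and breaks one.

Where do the paths part? They part over which carbon takes which atom. On one path, S3 goes to C8 and H4 goes to C1: `C[C:1]#[CH:8].c1cc([S:3][OH:4])ccn1>>C/[CH:1]=[CH:8]/[S@:3](c1ccncc1)=[O:4]`. On the other, S3 goes to C1 and H4 goes to C8: `C[C:1]#[CH:8].c1cc([S:3][OH:4])ccn1>>C[C:1](=[CH2:8])[S@:3](c1ccncc1)=[O:4]`. The product of the first has a methyl group on one carbon of the double bond and sulfur on the other. The product of the second has methyl and sulfur on the same carbon.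

That leaves you with three questions. How far have the changing bonds come at each transition state? How high is each barrier? And what sets the two transition states apart?

A note on terms at this point: by bond order is meant the Wiberg bond order in the IAO basis, by charge the IAO charge, at B3LYP-D3(BJ)/def2-SVP. Take the path with S3 going to C8. What do its two new bonds look like at the transition state? C8-S3 has covered 43% of the way to its product bond order at the transition state of the sulfur at less substituted carbon path, and C1-H4 has covered 41% of the way to its product bond order. Now take the path with S3 going to C1, and ask the same of its two new bonds. C1-S3 has covered 38% of the way to its product bond order at the transition state of the sulfur at more substituted carbon path, and C8-H4 has covered 44% of the way to its product bond order.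

How high does each saddle point stand? For that you need the ground rules of the energies: unless something else is named, barriers are counted from the separated molecules and given in electronic energy, in the gas phase, at ωB97M-V/def2-TZVP//B3LYP-D3(BJ)/def2-SVP. Now put the two paths next to each other: going from the sulfur at more substituted carbon path to the sulfur at less substituted carbon path raises the barrier in electronic energy above the separated molecules at ωB97M-V/def2-TZVP//B3LYP-D3(BJ)/def2-SVP in the gas phase by 3.8 kcal/mol, from 14.0 kcal/mol to 17.8 kcal/mol. The sulfur at more substituted carbon path is favoured over the sulfur at less substituted carbon path, of the paths computed. What about the products of the two paths? The reaction energy in electronic energy between the separate, relaxed molecules of the two sides at ωB97M-V/def2-TZVP//B3LYP-D3(BJ)/def2-SVP in the gas phase on the sulfur at more substituted carbon path, -27.6 kcal/mol, is lower than that on the sulfur at less substituted carbon path, -26.3 kcal/mol.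

Back to the transition states themselves. Where on the path does each one stand? The transition state is central in both paths. What else do the two share? The two paths are about the same in the share of its change in bond order that O4-H4 has made, the charge on O4 and the charge on H4, all at the transition state.

Turn now to what differs, starting with the charges on the two carbons of the old triple bond. With S3 going to C8, the transition state carries -0.15 e on C1 at the transition state of the sulfur at less substituted carbon path and -0.20 e on C8. With S3 going to C1, the transition state carries -0.34 e on C8 at the transition state of the sulfur at more substituted carbon path and 0.03 e on C1. And sulfur itself? The charge on S3 at the transition state of the sulfur at less substituted carbon path, 0.67 e, is more positive than that at the transition state of the sulfur at more substituted carbon path, 0.63 e.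

How does the hydrogen stand on each path? At the transition state of the sulfur at more substituted carbon path, O4-H4 and C8-H4 are about equally far along, and O4-H4 and C1-H4 are about equally far along at the transition state of the sulfur at less substituted carbon path.

You can now set a second pair of barriers beside the ones you have seen: the barrier in electronic energy above the separated molecules at B3LYP-D3(BJ)/def2-SVP in the gas phase on the sulfur at more substituted carbon path, 7.8 kcal/mol, is lower than that on the sulfur at less substituted carbon path, 12.4 kcal/mol.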